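What sits on the reacting atoms in `O=C1CC[N+:7](=[CH2:4])[N-:2]1.C1COC(C[C:9]#[CH:1])O1>>O=C1CC[N:7]2[CH2:4][CH:1]=[C:9](CC3OCCO3)[N:2]12`? In the left molecule the methylene carbon C4 is doubly bonded to N7, which carries the positive charge inside a five-membered ring. N2 is joined to N7 and to the ring carbonyl carbon, and it carries the negative charge. On the alkyne, C1 is the terminal carbon and bears a hydrogen, while C9 bears a methylene group leading to a five-membered ring with two oxygens. What has to change? The bonds C4-C1 and N2-C9 form. C4-N7 drops to a single bond, and C1-C9 is left as a double bond.

The step drawn here, read from left to right, is a 1,3-dipolar cycloaddition of an azomethine imine to an alkyne.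

How high should the barrier be, judging from the structures alone? The forecaster reasoned that conjugation with the carbonyl would stabilise the dipole. It assumed an unactivated alkyne with moderate frontier orbital matching. The forecaster thought a terminal alkyne a fairly poor partner for the dipole. And how far should the step fall? The forecaster reasoned that the dipole would lose its delocalization. It expected a strongly favourable step, since the double bond left in the ring should be conjugated with a nitrogen lone pair.

A number needs its convention. What follows is electronic energy at ωB97M-V/def2-TZVP on geometries from B3LYP-D3(BJ)/def2-SVP in the gas phase, with each barrier counted from the separated molecules, wherever nothing else is named. The calculation finds a 7.7 kcal/mol barrier in electronic energy above the separated molecules at ωB97M-V/def2-TZVP//B3LYP-D3(BJ)/def2-SVP in the gas phase. The blind forecast of 20.0 kcal/mol for the barrier in electronic energy above the separated molecules at ωB97M-V/def2-TZVP//B3LYP-D3(BJ)/def2-SVP in the gas phase proved 12.3 kcal/mol too high.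

Is bare electronic energy the right quantity to quote? Zero-point motion is the next thing to ask about, and it brings a 9.2 kcal/mol barrier in electronic energy with zero-point energy above the separated molecules at ωB97M-V/def2-TZVP//B3LYP-D3(BJ)/def2-SVP in the gas phase. Enthalpy comes next, with an 8.6 kcal/mol barrier in enthalpy above the separated molecules at ωB97M-V/def2-TZVP//B3LYP-D3(BJ)/def2-SVP in the gas phase. Free energy is the next question, and its answer is a 23.1 kcal/mol barrier in free energy (harmonic, 1 atm) above the separated molecules at ωB97M-V/def2-TZVP//B3LYP-D3(BJ)/def2-SVP in the gas phase. The low modes come next, with a 23.3 kcal/mol barrier in free energy (low modes after Grimme, 1 atm) above the separated molecules at ωB97M-V/def2-TZVP//B3LYP-D3(BJ)/def2-SVP in the gas phase. What about the reference state? The standard state for a dissolved species is unit concentration on the molar scale, the reference to which its free energy is referred. Moved to that state, the harmonic treatment gives a 21.2 kcal/mol barrier in free energy (harmonic, 1 M) above the separated molecules at ωB97M-V/def2-TZVP//B3LYP-D3(BJ)/def2-SVP in the gas phase. The low-mode treatment on the same footing gives a 21.4 kcal/mol barrier in free energy (low modes after Grimme, 1 M) above the separated molecules at ωB97M-V/def2-TZVP//B3LYP-D3(BJ)/def2-SVP in the gas phase.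

Where else can the count begin? The two molecules form a complex at the reactant end of the path. From that complex the climb is an 18.0 kcal/mol barrier in electronic energy above the complex of the two partners at ωB97M-V/def2-TZVP//B3LYP-D3(BJ)/def2-SVP in the gas phase. The same saddle point shows a 19.7 kcal/mol barrier in free energy (harmonic, 1 atm) above the complex of the two partners at ωB97M-V/def2-TZVP//B3LYP-D3(BJ)/def2-SVP in the gas phase. How far apart do the two zeros lie? Counted from the complex of the two partners the barrier in electronic energy at B3LYP-D3(BJ)/def2-SVP in the gas phase is 13.2 kcal/mol higher than counted from the separated molecules. Keep basis-set superposition in mind: with a double-zeta basis, partners that sit close use each other's basis functions, so the complex and the saddle point both come out a few kcal/mol too low relative to the separated molecules.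

Where does the step end? The step has a reaction energy that comes to -61.0 kcal/mol in electronic energy between the separate, relaxed molecules of the two sides at ωB97M-V/def2-TZVP//B3LYP-D3(BJ)/def2-SVP in the gas phase. The blind forecast of -45.0 kcal/mol for the reaction energy in electronic energy between the separate, relaxed molecules of the two sides at ωB97M-V/def2-TZVP//B3LYP-D3(BJ)/def2-SVP in the gas phase proved 16.0 kcal/mol too high. The path has a reaction energy that comes to -50.7 kcal/mol in electronic energy between the minima at the two ends of the path at ωB97M-V/def2-TZVP//B3LYP-D3(BJ)/def2-SVP in the gas phase. The same path shows a reaction energy that comes to -51.2 kcal/mol in electronic energy between the minima at the two ends of the path at B3LYP-D3(BJ)/def2-SVP in the gas phase.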